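The nitrone `C=CC[N+:2](=[CH2:4])[O-:9]` carries three groups on its nitrogen N2: an allyl group, the oxygen O9 and the methylene carbon C4. C4 has two hydrogens and its double bond to N2, and nothing else is attached to it. The allyl group joins N2 through its own methylene carbon, and its carbon-carbon double bond stands at the end of that chain. The nitrone is drawn with a formal plus on N2 and a formal minus on O9. The alkyne `[CH:7]#[C:3]c1cccnc1` offers two reacting carbons: C7 at the end of the triple bond, with one hydrogen, and C3, which is attached to a pyridine ring, meta to the ring nitrogen. One end of the triple bond carries the ring and the other end carries a hydrogen.

The step as drawn is `C=CC[N+:2](=[CH2:4])[O-:9].c1cncc([C:3]#[CH:7])c1>>C=CC[N:2]1[CH2:4][C:3](c2cccnc2)=[CH:7][O:9]1`.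

Now follow each labelled atom across the arrow. C4 is bonded to C3 on the right and O9 is bonded to C7, so two new bonds form in the same step, C4-C3 and O9-C7. C4-N2 drops to a single bond. The triple bond C3-C7 ends up as a double bond. N2-O9 is drawn as a single bond on both sides. The product `C=CC[N:2]1[CH2:4][C:3](c2cccnc2)=[CH:7][O:9]1` has a five-membered ring running N2, C4, C3, C7, O9 and back to N2. The pyridine ring stays on C3, now bonded to C4, and the hydrogen stays on C7, now bonded to O9. The allyl group stays on N2 with its double bond as drawn in the nitrone. The product is drawn with no formal charges. At the saddle point the reacting atoms form a ring of five atoms. How high is that saddle point?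

No structure was relaxed in a solvent: each number there rests on single points at the gas-phase geometries and is set against the gas phase; energies are electronic, at B3LYP-D3(BJ)/def2-SVP, the barrier counted from the complex of the two partners; 0.5 kcal/mol or less counts as about the same. For this step the calculation finds a barrier of 15.6 kcal/mol in the gas phase. In acetonitrile the conductor-like model raises the barrier by 1.7 kcal/mol and SMD raises it by 1.4 kcal/mol. In toluene the conductor-like model raises the barrier by 0.9 kcal/mol and SMD raises it by 0.9 kcal/mol. Acetonitrile leaves the barrier 0.8 kcal/mol above where toluene leaves it, both in the conductor-like model. By charge is meant the IAO charge. The labelled atoms are N2, C4 and O9 of the nitrone and C3 and C7 of the alkyne: C4-C3 and O9-C7 form, C4-N2 drops to a single bond, and C3-C7 ends up as a double bond. The labelled atoms bear 0.30 e less charge, whatever its sign, at the transition state than at the reactant end of the path. Of every 100 steps computed alike whose labelled atoms bear over 0.10 e less charge, signs aside, at the transition state, acetonitrile in the conductor-like model lowers the barrier in 30, leaves it about the same in 35 and raises it in 35: this step is one of the 35 with the higher barrier; in SMD acetonitrile raises this step's barrier.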